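Notes to self on the shift in `[H]/N=[CH:4]\[C:1](=[O:6])/[C:5](C)=[CH:7]/N>>[H]/N=[CH:4]\[CH:7](N)[C:5](C)=[C:1]=[O:6]`. Start with what sits where. C1 is the carbonyl carbon, double-bonded to O6, and it carries two carbon neighbours: C4, the imine carbon with its nitrogen, and C5. C5 bears a methyl group and is double-bonded to C7. C7 carries the amino group. The chain to keep in mind is C4, C1, C5, C7, with O6 hanging off C1.

In the product `[H]/N=[CH:4]\[CH:7](N)[C:5](C)=[C:1]=[O:6]` the imine carbon has moved. C4-C7 forms and C1-C4 breaks. C7 ends up saturated, with the amino group and the imine group both on it. C5-C7 drops to a single bond, C1-C5 rises to a double bond, and C1 now has double bonds on both sides, to C5 and to O6. At the saddle point C4, C1, C5 and C7 make a four-membered ring, and the carbon-oxygen bond outside it changes its computed bond order, though it is drawn as a double bond in both reactant and product.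

Now what somebody would expect from the drawings alone. The forecaster reasoned that a migrating carbon cannot bond properly to both ends of the three-carbon unit at once, so the barrier should be high. It thought the amino group on C7 would push electron density toward C5 and C1, and that the imine nitrogen could steady negative charge on C4. The forecaster pictured the stretched molecule as an anionic migrating group paired with a cationic remainder. From this it expected C1-C4 to let go before C4-C7 closes. It also expected a separate second phase behind the saddle, in which the new bond would close. The forecaster judged the product side to be costly in energy, so the transition state should sit toward the product end.

Conventions, so I do not mix things up later: the level is B3LYP-D3(BJ)/def2-SVP in the gas phase and the energies are given in electronic energy, unless something else is named; a barrier is counted from the minimum at the reactant end of the path. Also, the bond orders are of Wiberg's kind, in the IAO basis.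

Walking the path from the reactant end, the thing to look at is the pair of distances from C4, one to C1 and one to C7. Near the start of the stretch, at 4% of the stretch of the path in which the bonds change the electronic energy at B3LYP-D3(BJ)/def2-SVP in the gas phase is 40.0 kcal/mol above the minimum at the reactant end of the path, with C4-C7 at 2.32 Å (bond order 0.05), C1-C4 at 1.58 Å (0.89).

Next question: where is the top? In the calculation the transition state lies at 49% of the stretch of the path in which the bonds change. The same two distances there: at 49% of the stretch of the path in which the bonds change the electronic energy at B3LYP-D3(BJ)/def2-SVP in the gas phase is 65.3 kcal/mol above the minimum at the reactant end of the path, with C4-C7 at 2.02 Å (bond order 0.42), C1-C4 at 1.90 Å (0.46). Position of the saddle: the blind forecast that the transition state would be late does not hold: judged by how far the bond changes have come, the transition state is central.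

How high is that as a barrier? The path's own level has a barrier in electronic energy above the minimum at the reactant end of the path at B3LYP-D3(BJ)/def2-SVP in the gas phase that comes to 65.3 kcal/mol. The single point on the same geometry yields a barrier in electronic energy above the minimum at the reactant end of the path at ωB97M-V/def2-TZVP//B3LYP-D3(BJ)/def2-SVP in the gas phase that comes to 67.9 kcal/mol. On the height, the blind forecast of 44.0 kcal/mol for the barrier in electronic energy above the minimum at the reactant end of the path at B3LYP-D3(BJ)/def2-SVP in the gas phase lies 21.3 kcal/mol under the calculated value.

Then the sequence of the two bonds at C4. For the old bond, C1-C4 is half changed at 48% of the stretch of the path in which the bonds change, and for the new one, C4-C7 is half changed at 54% of that stretch. The blind forecast that C1-C4 would change before C4-C7 along the path has the numbers leaning in its favour: they put C1-C4 ahead, though not by enough on every measure for a firm call.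

Does the path show one phase or two? The forecast that the path would run in two stages does not hold: the path runs in one stage.

Last, check where C4 stands at the product end of the stretch, again by its distances to C7 and C1: at 98% of the stretch of the path in which the bonds change the electronic energy at B3LYP-D3(BJ)/def2-SVP in the gas phase is 32.4 kcal/mol above the minimum at the reactant end of the path, with C4-C7 at 1.64 Å (bond order 0.90), C1-C4 at 2.32 Å (0.04).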